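Notes to self on this fork, starting with what is drawn. `COc1ccc([CH:3]=[N+:7]=[N-:5])cc1` has a para-methoxyphenyl group on C3, and that carbon also keeps one hydrogen. C3 is double-bonded to N7, the central nitrogen with the formal plus charge, and N7 is double-bonded to the terminal N5, which has the formal minus charge. `FC(F)(F)OC[C:6]#[CH:2]` is a terminal alkyne. C2 is the bare end, with one hydrogen on it. C6 is the other end and carries a chain: a methylene that leads through an oxygen to a trifluoromethyl group.

The two ends of one molecule can meet the two ends of the other in two ways. One way is the substituted carbon at nitrogen path: `COc1ccc([CH:3]=[N+:7]=[N-:5])cc1.FC(F)(F)OC[C:6]#[CH:2]>>COc1ccc([C@@H:3]2[N:7]=[N:5][C:6](COC(F)(F)F)=[CH:2]2)cc1`. Here C3-C2 forms and N5-C6 forms, so the carbon with the chain ends up bonded to N5 in the ring. The other way is the substituted carbon at carbon path: `COc1ccc([CH:3]=[N+:7]=[N-:5])cc1.FC(F)(F)OC[C:6]#[CH:2]>>COc1ccc([C@@H:3]2[N:7]=[N:5][CH:2]=[C:6]2COC(F)(F)F)cc1`. Here C3-C6 forms and N5-C2 forms, so the carbon with the chain ends up bonded to C3, the carbon with the aryl group. Both products are five-membered rings built from C3, N7, N5, C2 and C6, and in both C3-N7 drops to a single bond and C2-C6 drops from a triple to a double bond. The reacting atoms form a ring of five atoms at both transition states.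

The forecaster reasoned that C3 would be the nucleophilic end of the dipole and N5 its electrophilic end. It expected the alkyne to be the electron-poorer partner, with the largest coefficient of its empty orbital on C2. That pairing should join C3 to C2 and N5 to C6. The forecaster thought that a bond from C3 to C6 would bring the aryl group and the chain into close contact on adjacent ring atoms. The forecaster expected that the substituted carbon at nitrogen path would have the lower barrier.

The setting, unless another is named: electronic energy, ωB97M-V/def2-TZVP//B3LYP-D3(BJ)/def2-SVP, the gas phase, with a barrier measured from the separated molecules. On the two barriers, the blind forecast that the substituted carbon at nitrogen path would have the lower barrier does not hold: the barrier in electronic energy above the separated molecules at ωB97M-V/def2-TZVP//B3LYP-D3(BJ)/def2-SVP in the gas phase on the substituted carbon at carbon path, 12.8 kcal/mol, and that on the substituted carbon at nitrogen path, 12.0 kcal/mol, are about the same. As a bare gap, the barrier in electronic energy above the separated molecules at ωB97M-V/def2-TZVP//B3LYP-D3(BJ)/def2-SVP in the gas phase of the substituted carbon at nitrogen path and that of the substituted carbon at carbon path lie 0.8 kcal/mol apart, which counts as about the same. The substituted carbon at nitrogen path and the substituted carbon at carbon path lie too close to name a winner.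

Now the two rings at the end of the paths. On the product side, the reaction energy in electronic energy between the separate, relaxed molecules of the two sides at ωB97M-V/def2-TZVP//B3LYP-D3(BJ)/def2-SVP in the gas phase on the substituted carbon at carbon path, -56.4 kcal/mol, and that on the substituted carbon at nitrogen path, -56.6 kcal/mol, are about the same.

Back to the transition states, and to what bond orders and charges say there. By bond order is meant the Wiberg bond order in the IAO basis, by charge the IAO charge, at B3LYP-D3(BJ)/def2-SVP. The transition state is early in both paths. The two paths are about the same in the mean share of their change in bond order that the two forming bonds have made and the charge on C3, all at the transition state.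

Next question: how do the two forming bonds of a path compare with each other? The synchronicity at the transition state of the substituted carbon at carbon path, 0.98, is larger than that at the transition state of the substituted carbon at nitrogen path, 0.82. At the transition state of the substituted carbon at carbon path, C3-C6 and N5-C2 are about equally far along.

Then the charges on the atoms that take part in the new bonds, with C3 already dealt with. The calculation has N5 with a charge of -0.11 e at the transition state of the substituted carbon at nitrogen path, C2 with a charge of -0.22 e and C6 with a charge of -0.08 e. Across the fork there stand N5 with a charge of -0.09 e at the transition state of the substituted carbon at carbon path, C6 with a charge of -0.09 e and C2 with a charge of -0.22 e.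

For one more pass over the barriers, with the method behind the geometries, the barrier in electronic energy above the separated molecules at B3LYP-D3(BJ)/def2-SVP in the gas phase on the substituted carbon at carbon path, 8.7 kcal/mol, and that on the substituted carbon at nitrogen path, 8.7 kcal/mol, are about the same.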